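`[OH+]=C(/[CH:2]=[CH:6]/F)/[CH:5]=[CH:1]/C(F)(F)F`

The bonds to make and break sit on four labelled carbons, C1, C2, C5 and C6, in this reaction: `[OH+]=C(/[CH:2]=[CH:6]/F)/[CH:5]=[CH:1]/C(F)(F)F>>OC1=[CH:5][C@@H:1](C(F)(F)F)[C@H:6](F)[CH+:2]1`. As drawn, from left to right, this step is a Nazarov cyclisation.

One new bond forms: C6-C1. C6-C2 drops to a single bond. C5-C1 drops to a single bond. No carbon-carbon bond breaks outright, and no atom leaves: both sides of the reaction hold the same atoms.

The reactant, `[OH+]=C(/[CH:2]=[CH:6]/F)/[CH:5]=[CH:1]/C(F)(F)F`, is an open chain of five carbons with a ketone carbon at its centre. The ketone oxygen is protonated and carries the positive charge as drawn. Two arms leave the central carbon, each an alkene. One arm runs through C2 to C6, and C6 bears a fluorine and one hydrogen. The other arm runs through C5 to C1, and C1 bears a trifluoromethyl group and one hydrogen. C2 and C5 each bear one hydrogen. Both double bonds are drawn trans, with the central carbon on the opposite side from the fluorine on one arm and from the trifluoromethyl group on the other. C6 and C1 are the two far ends of the chain.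

The product, `OC1=[CH:5][C@@H:1](C(F)(F)F)[C@H:6](F)[CH+:2]1`, has a five-membered ring made only of carbon atoms. The oxygen is now a hydroxyl group on a ring carbon, and that carbon has a new double bond to C5. The positive charge is drawn on C2. C1 and C6 are now neighbouring stereocentres, each with its configuration drawn.

Counted from the reactant at its lowest located minimum; in this class one molecule passes through the saddle point; all at B3LYP-D3(BJ)/def2-SVP in the gas phase, the geometries and harmonic frequencies too. Added here is the change in zero-point energy, the energy that a molecule's vibrations keep even at absolute zero. The barrier goes from 24.6 kcal/mol in electronic energy to 23.6 kcal/mol with zero-point energy: by -1.0 kcal/mol. 133 reactions counted for the class: a median correction of -0.8 kcal/mol, four in five between -1.0 kcal/mol and -0.5 kcal/mol. Among these reactions a correction of -0.8 kcal/mol brought the electronic barrier to the one with zero-point energy, within a margin of 0.3 kcal/mol, in at least four cases in five. For this reaction the median correction gives 23.8 kcal/mol, the computed barrier 23.6 kcal/mol: a gap of 0.2 kcal/mol, inside the margin.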